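Question: for the loss of dihydrogen from `C=CN(C)NN`, how high is the barrier, how long are the changing bonds to hydrogen at the transition state, and where along the path does that transition state lie?

The forecaster could see the drawn structures, the list of bonds that change, and the level and medium of the calculation. It could see no energy, no length and no bond order. The labelled reaction is `C=[CH:9][N:6](C)[NH:3]N>>C=[C-:9]/[N+:6](C)=[N:3]\N.[H][H]`. The structures as drawn say this much. C9 is the vinyl carbon bonded to N6 and it carries H9. N6 bears a methyl group and is bonded to N3. N3 carries H3 and a terminal amino group. In the step C9-H9 breaks, N3-H3 breaks and H3-H9 forms. The products are `[H][H]` and `C=[C-:9]/[N+:6](C)=[N:3]\N`, drawn with a negative formal charge on C9, a positive formal charge on N6 and a double bond from N6 to N3. The reacting atoms C9, N6, N3, H3 and H9 make a ring of five at the transition state.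

From these structures the forecaster reasoned toward a barrier. It reasoned that two strong bonds to hydrogen would have to be given up before the new bond between the two hydrogens could pay anything back. The forecaster thought that the small ring would make the transfer awkward. It expected some help from polarity, with H3 somewhat protic and H9 somewhat hydridic, and it guessed that this would bring the cost a little below that of a purely homolytic pairing. The forecaster argued that the methyl and amino groups would support the emerging positive charge, and, mistakenly, that the vinyl group would spread the negative one: the lone pair on C9 lies at right angles to the vinyl π bond and cannot spread into it. The forecaster held that a charge-separated product without any medium around it should still lie high above the reactant. It concluded that the transition state would therefore be pushed toward the product side. For the geometry, the forecaster expected the bond between the two hydrogens to be already fairly well formed at the transition state. It expected the bond from N3 to H3 to be stretched beyond its normal length, though still moderately.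

Now the calculation, geometry before energy. According to the calculation, the path has a single stage, and the saddle point has a single imaginary frequency of 930i cm-1. The reactant starts with C9-H9 measuring 1.11 Å at the reactant end of the path and N3-H3 measuring 1.03 Å. The calculation places H3-H9 at 0.93 Å and C9-H9 at 1.59 Å and N3-H3 at 1.72 Å at the transition state. For reference, free dihydrogen appears with H3-H9 measuring 0.77 Å at the product end of the path.

How far have the bonds changed at that point? For what comes next, charges are IAO charges and bond orders are Wiberg bond orders in the IAO basis, at B3LYP-D3(BJ)/def2-SVP. The calculation finds that H3-H9 stands at 60% of its change in bond order at the transition state, that C9-H9 stands at 63% of its change in bond order and that N3-H3 stands at 69% of its change in bond order. By the same count, on average the three forming and breaking bonds stand at 64% of their change in bond order. The bond between the two nitrogen atoms appears as N6-N3 with a bond order of 1.26. The polarity of the two hydrogens can be read from their charges. The calculation gives a charge of 0.22 e on H3 at the reactant end of the path and a charge of 0.10 e on H9. At the saddle point it gives a charge of -0.05 e on H3 at the transition state and a charge of 0.01 e on H9. The guess of a protic H3 and a hydridic H9 does not hold at the saddle point, where H3 is slightly more negative than H9.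

The energies remain. On the convention: energies are given in electronic energy at ωB97M-V/def2-TZVP//B3LYP-D3(BJ)/def2-SVP in the gas phase, unless something else is named, and a barrier is counted from the minimum at the reactant end of the path. The calculation gives a reaction energy of 56.9 kcal/mol in electronic energy between the minima at the two ends of the path at ωB97M-V/def2-TZVP//B3LYP-D3(BJ)/def2-SVP in the gas phase. For the climb to the saddle point it gives a barrier of 77.7 kcal/mol in electronic energy above the minimum at the reactant end of the path at ωB97M-V/def2-TZVP//B3LYP-D3(BJ)/def2-SVP in the gas phase.

The verdicts, item by item. On the height: the blind forecast of 62.0 kcal/mol for the barrier in electronic energy above the minimum at the reactant end of the path at ωB97M-V/def2-TZVP//B3LYP-D3(BJ)/def2-SVP in the gas phase came out 15.7 kcal/mol too low. On the new bond: the blind forecast of 1.00 Å for H3-H9 at the transition state came out 0.07 Å too long, which counts as a hit. On the bond from nitrogen to hydrogen: the forecast of 1.35 Å for N3-H3 came out 0.37 Å too short. On the place of the saddle point along the path: the blind forecast that the transition state would be late holds: this is a late transition state.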